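Two new bonds have to be made in `C/[CH:2]=[N+:4](/C)[O-:9].CS(=O)(=O)/[N:5]=[CH:7]/C>>CS(=O)(=O)[N:5]1[C@H:2](C)[N:4](C)[O:9][C@@H:7]1C`: C2-N5 and O9-C7. No bond has to be broken outright. C2-N4 drops to a single bond and N5-C7 drops to a single bond. The step drawn here, read from left to right, is a 1,3-dipolar cycloaddition of a nitrone to an imine. The nitrone `C/[CH:2]=[N+:4](/C)[O-:9]` holds its three reacting atoms in a chain: C2 is doubly bonded to N4, and N4 is singly bonded to O9. N4 bears the formal positive charge and O9 the formal negative charge. C2 carries one hydrogen and a methyl group, and N4 carries a methyl group. The imine `CS(=O)(=O)/[N:5]=[CH:7]/C` offers the pair N5 and C7, joined by a double bond. N5 carries a methylsulfonyl group, and C7 carries one hydrogen and a methyl group. As drawn, the methyl group on C2 stands trans to the methyl group on N4, and the methyl group on C7 stands trans to the sulfonyl group on N5. The ends of the nitrone chain, C2 and O9, are the atoms that bond to the imine: C2 meets N5 and O9 meets C7, while N4 in the middle gains no new partner. The saddle point treated here has the endo shape. The product `C[C@@H:2]1[N:4](C)[O:9][C@H:7](C)[N:5]1S(C)(=O)=O` holds a new five-membered ring that runs through C2, N4, O9, C7 and N5, and it carries no formal charges. N5 now has three single bonds, to C2, C7 and sulfur, and C2 and C7 are both stereocentres, each bearing a hydrogen and a methyl group.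
Electronic energies in the gas phase, barriers from the complex of the two partners; both levels on geometries from B3LYP-D3(BJ)/def2-SVP. From the separated molecules this step's barrier at B3LYP-D3(BJ)/def2-SVP reads -7.2 kcal/mol: the minus sign means that the saddle point lies below them; they first bind to a complex 18.1 kcal/mol below them, and from that complex the barriers here are counted. The depth of the complex is no sharp number here: in a double-zeta basis close partners borrow each other's basis functions, and that lowers both the complex and the transition state by a few kcal/mol against the separated molecules. This step's barrier reads 10.9 kcal/mol at B3LYP-D3(BJ)/def2-SVP and 10.0 kcal/mol at ωB97M-V/def2-TZVP, a move by -0.9 kcal/mol. The 53 steps of its class computed alike show +0.6 kcal/mol in the median for that change, eight of ten between -0.8 kcal/mol and +2.0 kcal/mol: this step lies under the lower end of that span. The barrier at B3LYP-D3(BJ)/def2-SVP with the class's median added came within 1.4 kcal/mol of the barrier at ωB97M-V/def2-TZVP in eight of ten or more of these steps: allow for as much on a next step of the class. This step's own sum, 11.5 kcal/mol, misses its barrier at ωB97M-V/def2-TZVP by 1.5 kcal/mol: more than the allowance; with nothing added the two barriers lie 0.9 kcal/mol apart; this step is one of the 53 steps counted.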